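Let us put both on the board, `C[N:1]1N[C:11](=O)[CH2:5][C@@H:12]1C>>C[CH:12]=[CH2:5].C[N:1]1N[C:11]1=O` as the first reaction and `O[C@@:3]12C[C@H:9]([CH3:13])[C@@H:8]1C2>>O[C+:3]1C[C-:9]=[CH:8]C1.[CH4:13]` as the second reaction, and begin with the bonds that form or break.

We take the first reaction on its own. One bond forms here and two break. N1-C11 forms, C5-C11 breaks and C12-N1 breaks. C12-C5 rises to a double bond. At the saddle point the reacting atoms N1, C11, C5 and C12 form a ring of four atoms.

What goes in is a five-membered ring with two neighbouring nitrogens. Walking round it from N1, which bears a methyl group, we pass the neighbouring nitrogen with its one hydrogen, then the carbonyl carbon C11, then the methylene carbon C5, then C12, which bears a methyl group and one hydrogen and is bonded to N1. C11 gives up C5 and takes N1 as a partner. The carbonyl oxygen stays double-bonded to C11 on both sides of the arrow. N1 gives up C12, and it keeps its methyl group and its bond to the other nitrogen. What comes out is a pair of molecules. One is propene, with C12 and C5 as its double-bonded carbons and the methyl group still on C12. C5 keeps both of its hydrogens and ends as the terminal carbon of propene. The other is a three-membered ring of N1, the other nitrogen and C11. Every hydrogen on the left of the arrow sits on the same atom on the right.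

Now we turn to the second reaction. One bond forms here and three break. C13-H9 forms, C3-C8 breaks, C9-H9 breaks and C13-C9 breaks. C9-C8 rises to a double bond.

The reactant is a fused bicycle of five ring carbons. C3 bears a hydroxyl group and C8 bears one hydrogen, and these two atoms are shared by a three-membered ring and a four-membered ring. The three-membered ring holds C3, C8 and one methylene carbon. The four-membered ring holds C3, another methylene carbon, C9 and C8. C9 bears one hydrogen, H9, and one methyl group, whose carbon is C13. With the shared bond gone, one ring of five atoms remains: C3, a methylene carbon, C9, C8 and the other methylene carbon. C9 starts with four neighbours: a methylene carbon, C8, C13 and H9. It ends with two, the methylene carbon and C8. C8 keeps its hydrogen and its methylene neighbour. C3 keeps its hydroxyl group and both methylene carbons. The two methylene carbons keep their hydrogens throughout. C13 and H9 leave the ring as methane. The ring as drawn on the right carries a formal plus charge on C3 and a formal minus charge on C9, and the two charges sit on one neutral molecule.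

Where are the two alike? Each drawing has one molecule on the left of the arrow and two on the right. Each reactant holds a ring, and each reaction keeps a ring in one of its products and sends off a molecule with no ring as the other, propene in the first reaction and methane in the second reaction. In each, a bond between two neighbouring ring carbons rises to a double bond.

The differences start with the elements. The first reaction reworks a ring with two nitrogens and a carbonyl group, while the second reaction reworks carbon atoms and one hydrogen, with a hydroxyl group that stays on its carbon. The ring of the first reaction goes from five atoms to three, and the two fused rings of the second reaction end as one ring of five atoms. Formal charges appear in the drawing of the second reaction alone. The first reaction changes four bonds, counting the one that gains double-bond character, and the second reaction changes five.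

Reading the changing bonds of both drawings once again, we note that in the second reaction a hydrogen is among the atoms whose bonds form or break, in the first reaction none is; both start from one molecule and end as more than one; the two are paired because their electronic barriers lie within 5.0 kcal/mol, their heavy atoms within three, they share no molecule and are not of one class.

The level is ωB97M-V/def2-TZVP on geometries from B3LYP-D3(BJ)/def2-SVP in the gas phase throughout; each barrier is counted from the minimum at the reactant end of the path. Zero-point and thermal terms come from a frequency calculation at B3LYP-D3(BJ)/def2-SVP, at 298.15 K.

From electronic energy to free energy, the first reaction's barrier in kcal/mol reads 95.7 (electronic energy), 91.3 (zero-point energy added), 92.0 (enthalpy), 90.4 (free energy, harmonic, 1 atm), 90.6 (free energy, low modes after Grimme, 1 M).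

From electronic energy to free energy, the second reaction's barrier in kcal/mol reads 95.2 (electronic energy), 89.2 (zero-point energy added), 89.9 (enthalpy), 87.9 (free energy, harmonic, 1 atm), 88.3 (free energy, low modes after Grimme, 1 M).

Back at the board, the arrow of each drawing has a single molecule at its tail.

A move of the standard state from 1 atm to 1 M changes neither free-energy barrier: one species goes in and one saddle point comes out in each reaction. Apart from the standard state, the last step moves the first reaction's barrier by about +0.1 and the second's by about +0.5 kcal/mol: the low modes' treatment after Grimme.

The two barriers, within 1.0 kcal/mol of each other in electronic energy, lie 2.3 kcal/mol apart in free energy (low modes after Grimme, 1 M), the first reaction's the higher. Zero-point energy gives +1.6, the step to enthalpy 0.0, the step to free energy +0.4 and the last step -0.2 kcal/mol to the first reaction's barrier less the second's: in sum +1.8 kcal/mol, from +0.5 kcal/mol in electronic energy to +2.3 kcal/mol in free energy (low modes after Grimme, 1 M); a plus raises the first reaction's barrier against the second's. Of the four steps zero-point energy moves the gap most; that step leads in 81 of every 100 pairs of this kind (a hydrogen at the changing bonds in one reaction alone; both from one molecule to more than one) drawn as this one is, computed alike, in which one step leads at all. Zero-point energy shifts the second reaction's barrier by -6.0 and the first reaction's by -4.4 kcal/mol; 1.6 kcal/mol lies between the two steps, and the lower one is the second reaction's.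

C9-H9 breaks at the ring carbon that also bears the methyl group C13, in the four-membered ring of the bicycle, right next to C8.

The first reaction has ten modes above 2,500 cm-1 in the reactant and ten at the saddle point; the second has ten and nine; in both the first count equals the number of bonds to hydrogen atoms; in the second reaction one bond to hydrogen breaks, C9-H9, and one such mode is missing at the saddle point; in the first reaction none breaks and none is missing.

Splitting the motions in each reaction into stretches of the bonds to hydrogen and everything else, we read that the first reaction's zero-point step has +0.2 from the modes above 2,500 cm-1 and -4.6 kcal/mol from all other modes together, the second's -4.3 and -1.7 kcal/mol: the part of the modes above 2,500 cm-1 is the lower in the second reaction, by 4.5 kcal/mol.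

In our pair the bicycle with its methyl group is the reactant with a hydrogen at the changing bonds, and there the zero-point step is the lower where a hydrogen is among the atoms whose bonds form or break, as in 82 of 100 pairs of this kind; here every pair of the kind is counted, whichever step leads, and only the two zero-point steps are compared.

The modes above 2,500 cm-1 are the stretches of the bonds to hydrogen; in the second reaction the hydrogen whose bond breaks has no such stretch at the saddle point, and that stretch's zero-point energy comes off the barrier; the modes above 2,500 cm-1 put 4.5 kcal/mol between the two zero-point steps, and all other modes together take back 2.9 kcal/mol of it.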